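`[CH2:7]=[N+:5]=[N-:8].C[C:3]([N+](=O)[O-])=[CH2:2]>>C[C@@:3]1([N+](=O)[O-])[N:8]=[N:5][CH2:7][CH2:2]1`

`[CH2:7]=[N+:5]=[N-:8].CS[C:3](C)=[CH2:2]>>CS[C@@:3]1(C)[N:8]=[N:5][CH2:7][CH2:2]1`

As drawn, from left to right, either reaction is a 1,3-dipolar cycloaddition of a diazo compound to an alkene.

The single change between the two structures is the group on C3: the nitro member carries a nitro group there, and the methylthio member carries a methylthio group, attached through its sulfur. This group sits directly on a reacting atom, one that gains a bond. The partner is diazomethane in each member, with its carbon C7 joined to N5 and N5 joined to the terminal nitrogen N8. The alkene has a methylene end, C2, and a second carbon, C3, which also bears a methyl group. In each member, two new bonds form, C7-C2 and N8-C3, and no bond breaks. C7-N5 drops to a single bond, and C2-C3 drops to a single bond. Each product is a ring of five atoms, C3, N8, N5, C7 and C2, with a double bond between N5 and N8 and with C3 bearing the methyl group and the changed group.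

Every barrier below is an electronic energy in the gas phase; the two barriers have the same kind of zero: the separated molecules; two barriers that lie 1.0 kcal/mol or less apart count as too close to call; one set of geometries, from B3LYP-D3(BJ)/def2-SVP, serves both levels. The barriers at B3LYP-D3(BJ)/def2-SVP are 5.6 kcal/mol for the nitro member and 12.3 kcal/mol for the methylthio member: the nitro member has the lower barrier, by 6.7 kcal/mol. At ωB97M-V/def2-TZVP, the nitro member has a barrier of 9.4 kcal/mol and the methylthio member one of 16.6 kcal/mol: the nitro member has the lower barrier, by 7.2 kcal/mol. The barriers move by +3.8 kcal/mol for the nitro member and by +4.3 kcal/mol for the methylthio member between B3LYP-D3(BJ)/def2-SVP and ωB97M-V/def2-TZVP; the methylthio member's barrier less the nitro member's makes a gap of +6.7 kcal/mol before the change and of +7.2 kcal/mol after, a move of 0.5 kcal/mol. Across 122 counted pairs of 139 reactions in this class, a gap moves by 0.3 kcal/mol in the median where a barrier moves by 3.6 kcal/mol (sizes alone), and by 0.6 kcal/mol or less in eight pairs of ten; 102 of the pairs have a gap that is called at B3LYP-D3(BJ)/def2-SVP: at ωB97M-V/def2-TZVP the order is kept in 99 of these, turned round in none and too close to call in 3; this pair is one of those counted. Where a further pair of the class comes in, the gap at B3LYP-D3(BJ)/def2-SVP carries over to ωB97M-V/def2-TZVP as it is, within 0.6 kcal/mol in eight cases of ten; a barrier by itself moves by 3.6 kcal/mol in the median, at least twice as far as a gap (0.3 kcal/mol); what is counted is what the change of level does to a pair's gap, not the error of either level. This pair's gap moves by 0.5 kcal/mol, within the allowance of 0.6 kcal/mol; the pair's order holds: the nitro member has the lower barrier at B3LYP-D3(BJ)/def2-SVP and at ωB97M-V/def2-TZVP.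

How often such an estimate holds was counted on some computed cases of the class; for further cases it may hold less often.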